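Which bonds between labelled atoms have to be made and broken in `C[C:5]1=[CH:1][CH:6]=[C:3](C(=O)C(F)(F)F)[CH2:4][S:10](=O)(=O)[CH2:9]1>>C[C:5](/[CH:1]=[CH:6]\[C:3](C(=O)C(F)(F)F)=[CH2:4])=[CH2:9].O=[S:10]=O`?

The step drawn here, read from left to right, is a cheletropic loss of sulfur dioxide from a 2,7-dihydrothiepine 1,1-dioxide to a hexa-1,3,5-triene whose middle double bond is cis along the chain.

C4-S10 and C9-S10 break, two bonds at the one sulfur atom S10. No pair of atoms that are unbonded on the left is joined by a bond on the right.

What stands on the left? One neutral molecule, `CC1=CC=C(C(=O)C(F)(F)F)CS(=O)(=O)C1`, with a ring of seven atoms, six of them carbon and one sulfur. The sulfur of this ring carries two oxygen atoms.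

What stands on the right? Two neutral molecules. One is sulfur dioxide, `O=[S:10]=O`: S10 has its two oxygen atoms and no carbon partner. The other is the open chain `[CH2:9]=[C:5](C)/[CH:1]=[CH:6]\[C:3](=[CH2:4])C(=O)C(F)(F)F`, whose six chain carbons run C9, C5, C1, C6, C3, C4, with C9 and C4 as its methylene ends.

What happens to the bonds between the carbons? C4-C3 rises to a double bond, C6-C1 rises to a double bond, and C5-C9 rises to a double bond. C3-C6 drops to a single bond, and C1-C5 drops to a single bond.

What sits at the reacting atoms? C4 and C9 each bear two hydrogens, and C1 and C6 each bear one. The two carbons that lose the sulfur differ in their neighbours: C4 is joined to C3, which bears the trifluoroacetyl group, and C9 is joined to C5, which bears the methyl group.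

One set of geometries, optimised at B3LYP-D3(BJ)/def2-SVP, serves both levels; by reaction energy is meant the difference between the separate, relaxed molecules of the two sides; electronic energies in the gas phase are used throughout.

At B3LYP-D3(BJ)/def2-SVP this step's reaction energy is 22.1 kcal/mol; at B3LYP-D3(BJ)/def2-TZVP it is 25.6 kcal/mol: the reaction energy shifts by +3.5 kcal/mol.

For this class (137 counted steps), the same change of level shifts the reaction energy by +3.2 kcal/mol in the median, by +1.7 kcal/mol to +3.9 kcal/mol in eight of ten; this step is among those counted and lies inside that span.

For a further step of this class, the reaction energy at B3LYP-D3(BJ)/def2-TZVP is estimated as the one at B3LYP-D3(BJ)/def2-SVP plus 3.2 kcal/mol, usually to within 1.5 kcal/mol, that span's farthest reach from its median; the margin is on the shift between the two levels alone, not on how accurate either level is.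

For this step the rule yields 22.1 kcal/mol plus 3.2 kcal/mol, that is 25.3 kcal/mol, where B3LYP-D3(BJ)/def2-TZVP gives 25.6 kcal/mol, 0.3 kcal/mol away, inside the margin.

How often such an estimate holds was counted on some computed cases of the class; for further cases it may hold less often.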